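In `Cl[C:5]#[N+:8][O-:4].N#CCOC(=O)[CH:3]=[CH2:1]>>N#CCOC(=O)[C@H:3]1[O:4][N:8]=[C:5](Cl)[CH2:1]1` two bonds have to be made, C5-C1 and O4-C3, and none has to be broken outright. C1-C3 drops to a single bond, and C5-N8, a triple bond as drawn, is a double bond in the product.

What do you start from? On the left stands `[O-:4][N+:8]#[C:5]Cl`, a nitrile oxide: chlorine on C5, C5 joined to N8, N8 joined to O4, with a formal plus charge on N8 and a formal minus charge on O4. Beside it stands `[CH2:1]=[CH:3]C(=O)OCC#N`, an acrylate ester whose alcohol part carries a cyano group. C1 is the methylene end of its carbon-carbon double bond, and C3 is the inner carbon, the one that bears the ester group.

Which atom goes to which? You read that off the product, `N#CCOC(=O)[C@@H:3]1[CH2:1][C:5](Cl)=[N:8][O:4]1`. C5, the carbon with the chlorine, is bonded to the methylene carbon C1, and O4 is bonded to C3, so the ester group stands on the ring carbon next to the ring oxygen. Walk round the ring of the product and you pass O4, N8, C5, C1 and C3, then O4 again: five ring atoms. The product is neutral as drawn, with no formal charge on N8 or O4. C5 keeps its chlorine, C1 is now a ring methylene, and C3 carries one hydrogen and is drawn with one configuration. The cyano group and the ester carbonyl stand outside all these bond changes.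

And the saddle point between these structures? There the reacting atoms form a ring of five atoms, and the ester carbonyl is s-cis to the reacting C1-C3 double bond. How high is that saddle point?

Each number in a solvent rests on single points at the gas-phase geometries, in electronic energy at B3LYP-D3(BJ)/def2-SVP, and is set against the gas phase; the barrier is counted from the complex of the two partners; up to 0.5 kcal/mol counts as about the same. The calculation gives this step a barrier of 8.9 kcal/mol in the gas phase. The conductor-like model lowers the barrier by 0.9 kcal/mol in acetonitrile and lowers it by 0.5 kcal/mol in toluene: the second counts as about the same as in the gas phase. SMD lowers the barrier by 2.0 kcal/mol in acetonitrile and lowers it by 1.2 kcal/mol in toluene. For acetonitrile SMD leaves the barrier 1.1 kcal/mol below the conductor-like model's, the larger of the two gaps between the models. The charges are IAO charges. The labelled atoms are C1 and C3 of the carbon-carbon double bond and C5, N8 and O4 of the nitrile oxide; at them C5-C1 and O4-C3 form, C1-C3 drops to a single bond, C5-N8 is drawn triple on the left and double on the right, and O4-N8 is drawn single on both sides. The labelled atoms bear 0.17 e less charge, whatever its sign, at the transition state than at the reactant end of the path. Take 100 steps computed alike whose labelled atoms bear over 0.10 e less charge, signs aside, at the transition state: acetonitrile in the conductor-like model lowers the barrier in 31 of them, leaves it about the same in 36 and raises it in 33; this step is among the 31 with the lower barrier; in SMD acetonitrile lowers this step's barrier.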